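The structures are these: `Cc1cc(-c2cccc([N+](=O)[O-])c2)c[c:3]([N:1]=[N+:8]=[N-:9])[n:7]1>>Cc1cc(-c2cccc([N+](=O)[O-])c2)c[c:3]2[n:1][n:8][n:9][n:7]12`. The forecaster reasoned that the lone pair on the ring nitrogen N7 would attack the terminal azide nitrogen N9. It expected the azide to bend from its straight line toward the angle that a ring needs.

What does the drawing itself settle? The azide chain of N1, N8 and N9 stands on C3, and C3 is bonded to N7 in the six-membered ring. As drawn, N8 carries a plus charge and N9 a minus charge. The one bond that forms is N7-N9. The product carries a five-membered ring fused to the six-membered one, and all three azide nitrogens lie in that new ring. The step drawn here, read from left to right, is an azide-tetrazole ring closure.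

What should the two substituents do to the climb? The drawing has a methyl group on the other carbon next to N7 and a nitrophenyl group on the ring carbon across from N7. The forecaster argued that the methyl group would help the attack and lower the barrier a little. It reasoned that the nitrophenyl group would make N7 less nucleophilic and raise the barrier somewhat. The forecaster concluded that the two effects would roughly offset. The forecaster guessed its barrier from that balance.

What should the transition state look like? The forecaster pictured the new bond partly formed at that point and the azide substantially bent. It guessed a definite length for the new bond. It expected the structure to stand midway along the path.

Now the climb itself, and with it the convention for every energy here. Unless something else is named, an energy here is an enthalpy at ωB97M-V/def2-TZVP on geometries from B3LYP-D3(BJ)/def2-SVP in the gas phase and a barrier is counted from the reactant at its lowest located minimum. For this closure the calculation gives an 18.6 kcal/mol barrier in enthalpy above the reactant at its lowest located minimum at ωB97M-V/def2-TZVP//B3LYP-D3(BJ)/def2-SVP in the gas phase. The blind forecast of 22.0 kcal/mol for the barrier in enthalpy above the reactant at its lowest located minimum at ωB97M-V/def2-TZVP//B3LYP-D3(BJ)/def2-SVP in the gas phase lies 3.4 kcal/mol over the calculated value.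

And where does the path end in energy? The closed ring comes out with a reaction energy of -4.8 kcal/mol in enthalpy between the reactant and the product, each at its lowest located minimum at ωB97M-V/def2-TZVP//B3LYP-D3(BJ)/def2-SVP in the gas phase.

How far apart are the two joining nitrogens at the top of the climb? The optimised saddle point has an N7-N9 distance of 2.00 Å at the transition state. The forecast of 2.00 Å for N7-N9 is exactly the calculated value and counts as a hit. For comparison, the closed ring has an N7-N9 distance of 1.35 Å at the product end of the path.

What remains is the charge and bonding at the saddle point, and where it stands on the path. The bond orders are of Wiberg's kind, in the IAO basis and the charges are IAO charges, at B3LYP-D3(BJ)/def2-SVP. The charges of the two joining atoms come in pairs. The calculation sets N7 with a charge of -0.33 e at the reactant end of the path against N7 with a charge of -0.20 e at the transition state. For the azide end it sets N9 with a charge of -0.13 e at the reactant end of the path against N9 with a charge of -0.08 e at the transition state.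

The bonds come next. The computed saddle point has a bond order of 0.44 for N7-N9, with a bond order of 1.17 for C3-N1 and a bond order of 2.10 for N8-N9. N7-N9 stands at 36% of its change in bond order. Along the path the bonds change in one stage. The blind forecast that the transition state would be central does not hold: the transition state is early.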